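Question: for the step `c1coc([C:8](/[CH:9]=[CH:6]\[CH:3]=[CH2:5])=[CH2:1])c1>>c1coc([C:8]2=[CH:9][CH:6]=[CH:3][CH2:5][CH2:1]2)c1`, where on the path between its two ends does the saddle point lie, and where does that place this step among the steps of its class? The bond to be made is C5-C1, a new carbon-carbon sigma bond between the two methylene ends of the chain. Around it, five bonds of the chain change order: C3-C6 and C9-C8 each rise to a double bond, while C5-C3, C6-C9 and C8-C1 each drop to a single bond. The step drawn here, read from left to right, is a 6 pi electrocyclic ring closure.

Answer: the reactant `[CH2:5]=[CH:3]/[CH:6]=[CH:9]\[C:8](=[CH2:1])c1ccco1` is an open chain of six carbons, read in the order C1, C8, C9, C6, C3, C5. Its three double bonds are C1-C8, C9-C6 and C3-C5, and they alternate with the single bonds C8-C9 and C6-C3. The central double bond, C9-C6, is drawn cis, with C8 and C3 on the same side of it.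

The step breaks no bond outright: C5-C3, C6-C9 and C8-C1 all remain in the product as single bonds. The product `[CH:6]1=[CH:3][CH2:5][CH2:1][C:8](c2ccco2)=[CH:9]1` is a six-membered carbon ring, read C1, C8, C9, C6, C3, C5 and back to C1, closed by C5-C1. The ring holds two double bonds, C8-C9 and C6-C3, joined by the single bond C9-C6, and its two methylene groups, C5 and C1, stand side by side. Three double bonds in the chain have thus become two double bonds in the ring and one new sigma bond.

One group sits on the six carbons: a furan ring on C8, attached through the furan carbon next to the ring oxygen. The bonds of the furan ring are absent from the bonds that change. C8 therefore carries no hydrogen, C9, C6 and C3 carry one each, and C1 and C5 carry two each. C1, one end of the new bond, lies directly next to the furan-bearing C8, whereas C5, the other end, has C3 as its neighbour, which bears hydrogen alone. In the product the furan ring stands on the ring atom C8, at one end of the double bond C8-C9.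

How far a bond has come means the share that it has made of its change in Wiberg bond order between the path's two ends; energies are electronic, at B3LYP-D3(BJ)/def2-SVP, in the gas phase, counted from the minimum at the reactant end of the path. The step has a barrier of 16.7 kcal/mol and a reaction energy of -30.1 kcal/mol. At the saddle point C5-C1 measures 2.29 Å (bond order 0.40). There the forming bond has come 40% of its way; in its class, 174 steps computed alike, the median is 40% and eight of ten lie between 37% and 41%: this step lies at that median. Halved at the median of their reaction energies, -22.7 kcal/mol, these steps show a median of 41% at the saddle points of the more downhill half and of 39% in the other half: in this class the two halves do not part clearly; this step is of the more downhill half. Beside two other classes computed alike, from the most downhill on, each with its median reaction energy and the median of how far the bonds have come at its saddle points: 274 steps of the kind a retro-Diels-Alder loss of dinitrogen from a 3,6-dihydropyridazine to a diene: -31.5 kcal/mol, 38%; this step's own class, 174 steps: -22.7 kcal/mol, 40%; 158 steps of the kind a loss of carbon monoxide from a furan-2,3-dione to an alpha-oxoketene: +18.8 kcal/mol, 69%.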